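What sits at the reacting atoms in `COC(OC)[CH2:1][OH:3].C[C:6](C(F)(F)F)=[O:8]>>COC(OC)[CH:1]=[O:3].C[C@H:6](C(F)(F)F)[OH:8]`? The step drawn here, read from left to right, is an uncatalysed transfer of two hydrogens from an alcohol to a carbonyl group.

On the left stands `COC([CH2:1][OH:3])OC`, an alcohol. Its carbon C1 carries the hydroxyl oxygen O3, two hydrogens, one of them named H1, and a neighbouring carbon with two methoxy groups and one hydrogen. H3 sits on O3. The partner, `C[C:6](=[O:8])C(F)(F)F`, is a ketone: its carbonyl carbon C6 carries a methyl group and a trifluoromethyl group, and its carbonyl oxygen is O8.

Which bonds to hydrogen change? H1 passes from C1 to C6: H1-C1 breaks and H1-C6 forms. H3 passes from O3 to O8: O3-H3 breaks and H3-O8 forms.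

What becomes of the two carbon-oxygen bonds? C1-O3 rises to a double bond, and C6-O8 drops to a single bond.

What stands on the right? The molecule `COC([CH:1]=[O:3])OC` is an aldehyde with C1 as its carbonyl carbon. The molecule `C[C@@H:6]([OH:8])C(F)(F)F` is an alcohol with O8 as its hydroxyl oxygen, and its C6 bears four different groups: methyl, trifluoromethyl, the former H1 and O8, drawn in one configuration.

Every structure stays as optimised in the gas phase; a solvent model changes the energy alone; one level serves throughout, B3LYP-D3(BJ)/def2-SVP, and the energies are electronic; every barrier is taken from the separated molecules. From the gas phase to a conductor-like polarizable continuum model of acetonitrile this step's barrier goes from 18.8 kcal/mol to 21.1 kcal/mol: a change of +2.3 kcal/mol.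

In the class as counted, 249 steps, a median shift of +2.4 kcal/mol is found, and a span of +1.7 kcal/mol to +3.0 kcal/mol for eight of ten; this step, itself counted, lies within that span.

With a further step of the class in view, the estimate of the barrier in the conductor-like model of acetonitrile is the value in the gas phase plus 2.4 kcal/mol, the margin being 0.7 kcal/mol (so far does the span reach from its median); what the margin covers is the shift's spread among the counted steps, not a model's error. On the present step 18.8 kcal/mol plus 2.4 kcal/mol comes out at 21.2 kcal/mol; in the conductor-like model of acetonitrile the calculation finds 21.1 kcal/mol, so that 0.1 kcal/mol lies between the two, inside the margin; the barrier in the gas phase, left as it is, lies 2.3 kcal/mol from the value computed in the conductor-like model of acetonitrile. B3LYP-D3(BJ)/def2-SVP puts this step's gas-phase barrier too low: on the same geometries ωB97M-V/def2-TZVP gives 28.8 kcal/mol.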